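Here is the drawing to work from: `c1(N(CCC)C)nc(c2cc(OC)[c:8]([cH:9]c2n1)OC)NC1CCN(CC1)C.[CH3:4]>>[C:8]1(=C(C=C2[C]([C@@H:9]1[CH3:4])N=C(N=C2NC1CCN(C)CC1)N(C)CCC)OC)OC`. The ring carbon under attack, C9, carries only a hydrogen. Its neighbour C8 carries a methoxy group, and its other neighbour is a ring-fusion carbon bonded to a ring nitrogen. The methyl radical brings C4. One bond has to form, C9-C4, and none has to break. In the product C8-C9 turns into a single bond, and C9 carries both a hydrogen and the methyl group.

The drawing shows an addition of a small carbon radical to a carbon of a six-membered aromatic ring.

The forecaster expected a price for giving up the aromatic ring and a payoff in a delocalized radical. It mistakenly reasoned that attack at C9 would put the spin mainly on the fusion carbon; despite the resonance form drawn, the spin lies mainly on C8 and the CH para to C9. On that mistaken premise, it thought the spin should spread from the fusion carbon into the pyrimidine ring. The forecaster argued that part of this benefit should appear at the transition state. It judged that C9 should be open to the incoming methyl. The forecaster assumed that the methyl radical would be nearly neutral in polarity and that the alkoxy and amino groups would matter little to the barrier. It reasoned that joining two species into one would cost translational and rotational entropy, and that this cost should come on top of the electronic barrier. The forecaster reasoned that an exothermic step with a small intrinsic barrier should have an early transition state. It expected the forming bond to remain long there.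

The optimised transition state has C9-C4 at 2.19 Å in the transition state. The forecast of 2.29 Å for C9-C4 proved 0.10 Å too long. The ring bond comes out with C8-C9 measuring 1.37 Å at the reactant end, C8-C9 measuring 1.39 Å at the transition state and C8-C9 measuring 1.50 Å at the path's product end. Alongside these stands C9-C4 measuring 1.54 Å at the product end of the path.

Now the height of the step. Barriers count from the separate molecules, in gas-phase free energy (Grimme's treatment of low modes, at 298 K and 1 atm). Behind geometries and energies stands a neural network potential, OrbMol v2. The addition faces a barrier that comes to 17.7 kcal/mol. The blind forecast of 16.5 kcal/mol for the barrier was 1.2 kcal/mol too low. The step closes on a reaction energy that comes to -8.2 kcal/mol between the isolated, relaxed molecules of both sides. A single initial conformer lies behind the barrier. The potential was fitted to ωB97M-V with def2-TZVPD. To agree with DFT on like steps, the energy of the separated reactants was raised by four tenths of a kcal/mol.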